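I start with what is drawn. The dipole `[CH:3]#[N+:2][O-:1]` is a chain of three atoms: C3 bears one hydrogen, N2 has the positive formal charge, O1 the negative one. The alkene `C[C:8](C)=[CH:7]c1ccccc1` has a phenyl ring and one hydrogen on C7, and two methyl groups on C8. The product `C[C:8]1(C)[O:1][N:2]=[CH:3][C@@H:7]1c1ccccc1` is a ring of five atoms. C3-C7 forms. O1-C8 forms. C7-C8 drops to a single bond, and N2-C3 drops from a triple to a double bond. At the saddle point the reacting atoms form a ring of five atoms.

How high is the climb, judged from the structures alone? The forecaster reasoned that the two methyl groups on C8 would make that carbon less accessible and push the barrier up somewhat. It reasoned that the phenyl group on C7 would offer some electronic help. The forecaster thought the small, reactive dipole should keep the barrier moderate. For the reaction energy, the forecaster reasoned that trading two pi bonds for two sigma bonds should release much energy. It expected the lost conjugation of the alkene with the phenyl ring to take a little of that back.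

Now I need an energy, and a convention comes with it: unless something else is named, an energy here is an electronic energy at ωB97M-V/def2-TZVP on geometries from B3LYP-D3(BJ)/def2-SVP in the gas phase, and a barrier is counted from the separated molecules. The saddle point then stands at a barrier of 14.5 kcal/mol in electronic energy above the separated molecules at ωB97M-V/def2-TZVP//B3LYP-D3(BJ)/def2-SVP in the gas phase. On this height, the blind forecast of 14.0 kcal/mol for the barrier in electronic energy above the separated molecules at ωB97M-V/def2-TZVP//B3LYP-D3(BJ)/def2-SVP in the gas phase lies 0.5 kcal/mol under the calculated value and counts as a hit.

I go on through the kinds of energy, one at a time. Zero-point energy is my next step: going from electronic energy to electronic energy with zero-point energy at B3LYP-D3(BJ)/def2-SVP in the gas phase raises the barrier, counted from the separated molecules, by 1.1 kcal/mol. The enthalpy of activation is the enthalpy of the saddle point minus that of the starting molecules, thermal terms included. For this step, going from electronic energy to enthalpy at B3LYP-D3(BJ)/def2-SVP in the gas phase moves the barrier, counted from the separated molecules, by 0.3 kcal/mol, which counts as about the same. Then comes the free energy, where the calculation finds a barrier of 26.7 kcal/mol in free energy (harmonic, 1 atm) above the separated molecules at ωB97M-V/def2-TZVP//B3LYP-D3(BJ)/def2-SVP in the gas phase. I change the treatment of the low modes and arrive at a barrier of 27.0 kcal/mol in free energy (low modes after Grimme, 1 atm) above the separated molecules at ωB97M-V/def2-TZVP//B3LYP-D3(BJ)/def2-SVP in the gas phase. I keep that treatment, change the standard state, and get a barrier of 25.1 kcal/mol in free energy (low modes after Grimme, 1 M) above the separated molecules at ωB97M-V/def2-TZVP//B3LYP-D3(BJ)/def2-SVP in the gas phase.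

One saddle point, several correct answers, each with its own name. The far side of the step is still open. The blind forecast of -46.0 kcal/mol for the reaction energy in electronic energy between the separate, relaxed molecules of the two sides at ωB97M-V/def2-TZVP//B3LYP-D3(BJ)/def2-SVP in the gas phase lies 5.0 kcal/mol over the calculated value.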